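In `FC(F)(F)C(F)(F)[C:5](CCC/[CH:2]=[CH:4]/[CH:8]=[CH2:1])=[CH2:9]>>FC(F)(F)C(F)(F)[C@:5]12CCC[C@@H:2]1[CH:4]=[CH:8][CH2:1][CH2:9]2`, C5 carries the pentafluoroethyl group, a double bond to the methylene carbon C9, and a chain of three methylene groups that ends at C2. C2 is one end of the diene, whose atoms run C2, C4, C8, C1, and C1 is its methylene end. So the fluorinated group sits directly on a reacting atom, and the chain ties the two reacting parts to each other.

Two bonds form: C1-C9 forms and C2-C5 forms. C8-C4 rises to a double bond. C1-C8 drops to a single bond, C4-C2 drops to a single bond and C9-C5 drops to a single bond. The product as drawn holds a five-membered ring and a six-membered ring that share one bond. The step drawn here, read from left to right, is an intramolecular Diels-Alder reaction.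

Note to self on where the geometries come from: the saddle point and the minima on both sides were optimised at B3LYP-D3(BJ)/def2-SVP, and every other level here is a single point on those geometries. The saddle point has a trans ring fusion. Open questions for this one saddle point: how high is the barrier at each level? What reaction energy does each level give? By how much does each single point differ from the geometry's own level?

For the energies, the level is B3LYP-D3(BJ)/def2-SVP in the gas phase and the energies are given in electronic energy, unless something else is named; a barrier is counted from the reactant at its lowest located minimum. The geometry's own level has a 23.2 kcal/mol barrier in electronic energy above the reactant at its lowest located minimum at B3LYP-D3(BJ)/def2-SVP in the gas phase. The first single point carries a 24.5 kcal/mol barrier in electronic energy above the reactant at its lowest located minimum at M06-2X/6-31G(d)//B3LYP-D3(BJ)/def2-SVP in the gas phase. Swapping the basis set leaves us with a 27.7 kcal/mol barrier in electronic energy above the reactant at its lowest located minimum at M06-2X/def2-TZVP//B3LYP-D3(BJ)/def2-SVP in the gas phase. The third single point, with another functional and another basis set again, has a 29.4 kcal/mol barrier in electronic energy above the reactant at its lowest located minimum at ωB97X-D/6-311+G(d,p)//B3LYP-D3(BJ)/def2-SVP in the gas phase.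

Now the reaction energies, from reactant to the bicyclic product. The geometry's own level has a reaction energy in electronic energy between the separate, relaxed molecules of the two sides at B3LYP-D3(BJ)/def2-SVP in the gas phase that comes to -25.6 kcal/mol. The first single point carries a reaction energy in electronic energy between the separate, relaxed molecules of the two sides at M06-2X/6-31G(d)//B3LYP-D3(BJ)/def2-SVP in the gas phase that comes to -32.6 kcal/mol. The second has a reaction energy in electronic energy between the separate, relaxed molecules of the two sides at M06-2X/def2-TZVP//B3LYP-D3(BJ)/def2-SVP in the gas phase that comes to -25.6 kcal/mol. The third shows a reaction energy in electronic energy between the separate, relaxed molecules of the two sides at ωB97X-D/6-311+G(d,p)//B3LYP-D3(BJ)/def2-SVP in the gas phase that comes to -28.0 kcal/mol.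

Back to the barrier, for the shifts against the geometry's own level, taken in the same order of levels. For the first single point, going from B3LYP-D3(BJ)/def2-SVP to M06-2X/6-31G(d)//B3LYP-D3(BJ)/def2-SVP, in electronic energy in the gas phase, raises the barrier, counted from the reactant at its lowest located minimum, by 1.3 kcal/mol. For the second, going from B3LYP-D3(BJ)/def2-SVP to M06-2X/def2-TZVP//B3LYP-D3(BJ)/def2-SVP, in electronic energy in the gas phase, raises the barrier, counted from the reactant at its lowest located minimum, by 4.5 kcal/mol. And for the third, going from B3LYP-D3(BJ)/def2-SVP to ωB97X-D/6-311+G(d,p)//B3LYP-D3(BJ)/def2-SVP, in electronic energy in the gas phase, raises the barrier, counted from the reactant at its lowest located minimum, by 6.2 kcal/mol.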